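`CC(C)C[C:4](c1c(C(C)C)nn2ccccc12)=[O:1].[RuH2:3]<-1<-2(<-[NH:5](CC[P]2(C(C)C)C(C)C)CC[P]1(C(C)C)C(C)C)<-[C-]#[O+]`

On both sides of this step the ketone carbon C4 keeps its fused pyrazole ring system, which bears an isopropyl group, and its isobutyl chain, while Ru3 keeps its neutral ligands and a further hydrogen. The whole step is drawn here: `CC(C)C[C:4](c1c(C(C)C)nn2ccccc12)=[O:1].[RuH2:3]<-1<-2(<-[NH:5](CC[P]2(C(C)C)C(C)C)CC[P]1(C(C)C)C(C)C)<-[C-]#[O+]>>CC(C)C[C@H:4](c1c(C(C)C)nn2ccccc12)[O-:1].[RuH+:3]<-1<-2(<-[C-]#[O+])<-[P](C(C)C)(CC[NH:5]2CC[P]1(C(C)C)C(C)C)C(C)C`. Arrows in the drawing mark ligands that give both electrons of the bond. Both energies and geometries stem from a neural network potential named OrbMol v2. The two molecules lie together as one complex at the start. Read from the metal outward, in the starting complex Ru3 carries carbon monoxide and an amine pincer with two diisopropylphosphino arms, N5 carries H5, and H3 sits on Ru3 beside the further hydrogen. The acceptor is the ketone, with O1 on C4. In kind, the step is a hydride transfer from ruthenium to a carbonyl carbon, which gives an ion pair. As drawn, C4-H3 forms, and Ru3-H3 breaks.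

The forecaster was given the structures, the type of step, the method and a remark on the start, and no number. The forecaster read H3 as quite hydridic and judged that it would leave the metal readily. It reasoned that N5-H5 would serve as a hydrogen bond donor to O1, the key stabiliser of a transfer that separates charge, with nothing else in the gas phase to hold the developing alkoxide. It therefore expected an outer-sphere arrangement at the top of the barrier, with H3 passing to C4 while O1 leaned on H5 and the proton stayed in place. The forecaster judged the ketone a poor acceptor, with C4 conjugated to the electron-rich fused ring and crowded by the isobutyl chain and the neighbouring isopropyl group, and it placed the barrier above that of a simple aryl ketone. It reasoned that the attraction between the charges and the strong hydrogen bond in the final form would offset much of the cost of separation, yet it expected the lost conjugation and the new charge to leave the step uphill. Because the step was uphill, it expected a somewhat late top of the barrier, with Ru3-H3 well stretched and C4-H3 still long.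

How far uphill does the step run, and what does it cost to cross? OrbMol v2 imitates ωB97M-V/def2-TZVPD, and a small network taught at this level on like steps corrected the electronic energies. Zero-point energy is not part of the electronic energies, and a hydrogen moves in this step. Energies are gas-phase electronic energy, counted from the starting minimum. The computation shows an activation barrier of 12.0 kcal/mol. One conformer and arrangement of the partners was followed, and a lower one is not ruled out. On the barrier the forecaster said 14.0 kcal/mol, which is 2.0 kcal/mol too high. The end lies 10.7 kcal/mol above the start, and the guess for the end minus the start, 6.0 kcal/mol, ended up 4.7 kcal/mol too low. In one direction, forward or back, the barrier is near the method's error.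

How far has H3 travelled from the metal to the ketone carbon? At the top of the barrier Ru3-H3 stands at 1.80 Å, and for Ru3-H3 in the transition structure the guess was 1.85 Å, 0.05 Å too long. C4-H3 is 1.54 Å at the top of the barrier, and the guess for C4-H3 at the saddle point, 1.55 Å, lay 0.01 Å too long. At the top of the barrier the angle Ru3-H3-C4 comes to 144°. What holds O1 as it turns into the alkoxide of the drawing? O1···H5 is 1.89 Å at the top of the barrier, and the angle N5-H5-O1 is 148° at the top of the barrier. Does the proton stay with the amine? At the top of the barrier N5-H5 reads 1.03 Å. The carbonyl and the amine arm can be read from the same geometry: O1-C4 measures 1.27 Å at the top of the barrier, and at the top of the barrier Ru3-N5 reads 2.18 Å. No bond lengths are given for the start and the end, as too few were checked. The final form is drawn as an alkoxide at C4 beside a cationic ruthenium complex, and C4 now carries the former H3 and a defined configuration. The drawing omits it, but at the end H3 is still held by Ru3 as well. H5 stays on N5, and at the end it holds O1 in an ion pair, and its own move was not followed. The remaining steps of the cycle were not computed.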